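A: Both paths start from the same molecule, `CC(C)[C:9]1([N+:6](=[O:11])[O-:10])CCC[CH2:3]1`. It is a five-membered carbon ring, and one ring carbon bears a nitro group and an isopropyl group. That ring carbon is C9, the nitro nitrogen is N6, and the oxygen that reacts is O10. On both paths C9-N6 breaks, a new bond to O10 forms from a hydrogen of the carbon skeleton, and the nitro group leaves as `O=NO`.

B: Then the fork lies in the hydrogen. Which ones are on offer?

A: Two kinds. The first sits on a ring carbon next to C9: `CC(C)[C:9]1([N+:6](=[O:11])[O-:10])CCC[CH2:3]1>>CC(C)[C:9]1=[CH:3]CCC1.[N:6](=[O:11])[OH:10]`. C3 carries two hydrogens as drawn, and one of them, H3, is the methylene hydrogen that moves. H3-C3 breaks, H3-O10 forms, and C3-C9 rises to a double bond. The alkene `CC(C)[C:9]1=[CH:3]CCC1` has that double bond inside the ring, and C3 keeps one hydrogen.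

B: And the second?

A: The second hydrogen sits on the isopropyl group: `C[CH:1](C)[C:9]1([N+:6](=[O:11])[O-:10])CCCC1>>C[C:1](C)=[C:9]1CCCC1.[N:6](=[O:11])[OH:10]`. C1 is the central carbon of that group, and H1 is its one methine hydrogen. H1-C1 breaks, H1-O10 forms, and C1-C9 rises to a double bond. The alkene `C[C:1](C)=[C:9]1CCCC1` has that double bond outside the ring, and C1 keeps its two methyl groups.

B: So the ring stays intact on both sides, and the same nitrogen departs from the same carbon. What is open, then? How far has each bond come at each transition state? How high does each path go from the common starting point? And where do the two saddle points differ?

A: Take the geometries in turn. One convention for all talk of progress: bond orders are Wiberg bond orders in the IAO basis, at B3LYP-D3(BJ)/def2-SVP.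

B: Start with the methylene hydrogen. What do the three changing bonds look like at the saddle point?

A: The optimised structure shows 1.30 Å for H3-O10 and 1.34 Å for H3-C3 and 2.33 Å for C9-N6 at the transition state of the methylene hydrogen path.

B: Which has come further, C9-N6 or the bonds to H3?

A: At the transition state of the methylene hydrogen path, C9-N6 is further along than H3-O10, and C9-N6 is further along than H3-C3 at the transition state of the methylene hydrogen path.

B: Now the same three questions for the methine hydrogen.

A: Here the optimised structure has 1.34 Å for H1-O10 and 1.29 Å for H1-C1 and 2.38 Å for C9-N6 at the transition state of the methine hydrogen path. At the transition state of the methine hydrogen path, C9-N6 is further along than H1-O10, and C9-N6 is further along than H1-C1 at the transition state of the methine hydrogen path.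

B: Then to the energies. What convention do they come under?

A: For everything that comes now, the level is ωB97M-V/def2-TZVP//B3LYP-D3(BJ)/def2-SVP in the gas phase, the energies are given in electronic energy and a barrier is counted from the reactant at its lowest located minimum, unless something else is named.

B: And the two barriers from that common zero?

A: In the calculation, going from the methylene hydrogen path to the methine hydrogen path raises the barrier in electronic energy above the reactant at its lowest located minimum at ωB97M-V/def2-TZVP//B3LYP-D3(BJ)/def2-SVP in the gas phase by 2.8 kcal/mol, from 42.0 kcal/mol to 44.8 kcal/mol. On these barriers, the methylene hydrogen path is favoured over the methine hydrogen path, of the paths computed.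

B: What about the two ends of each reaction? The products are different alkenes, with the double bond in different places.

A: The reaction energy in electronic energy between the separate, relaxed molecules of the two sides at ωB97M-V/def2-TZVP//B3LYP-D3(BJ)/def2-SVP in the gas phase on the methylene hydrogen path, 20.2 kcal/mol, and that on the methine hydrogen path, 19.9 kcal/mol, are about the same.

B: And the overall shape of the two saddle points, how the three bonds share the change?

A: The two paths are about the same in the mean share of their change in bond order that the three forming and breaking bonds have made and the synchronicity, all at the transition state.

B: Where, then, do the two structures part company? Is there a difference in the bond that both paths break?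

A: There is one in C9-N6, the bond common to both paths. C9-N6 at the transition state of the methylene hydrogen path, 2.33 Å, is shorter than that bond at the transition state of the methine hydrogen path, 2.38 Å.

B: One last look at the energies. What do the calculations used for the geometries give for the two barriers?

A: There, the barrier in electronic energy above the reactant at its lowest located minimum at B3LYP-D3(BJ)/def2-SVP in the gas phase on the methylene hydrogen path, 40.0 kcal/mol, is lower than that on the methine hydrogen path, 41.6 kcal/mol.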